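Question: in `CCC[N+:9](=[CH2:6])[C-:3](C(C)=O)[C:5](C)=[O:8]>>CCC[N:9]1[CH2:6][O:8][C:5](C)=[C:3]1C(C)=O`, which bonds between the labelled atoms have to be made and broken, and what sits at the reacting atoms?

C6-O8 has to be made; N9-C6 and C5-O8 each drop to a single bond, and both of these atom pairs stay bonded. The step drawn here, read from left to right, is a ring closure of an acyl azomethine ylide to a 4-oxazoline.

The left side is one open-chain molecule with two formal charges, plus on N9 and minus on C3. N9 carries a propyl group, and C6 is a methylene end. C3 carries two acetyl groups. One of these acetyl groups contains the reacting carbonyl: C5 is its carbonyl carbon, which also bears a methyl group, and O8 is its carbonyl oxygen.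

The right side is again one molecule, now neutral. C6-O8 closes a five-membered ring of N9, C6, O8, C5 and C3. C3-C5 rises to a double bond inside that ring. C6 is now a ring methylene group, and O8 is a ring oxygen with single bonds to C6 and C5. N9 is a neutral ring nitrogen that keeps the propyl group, and C3 is the ring carbon that bears the remaining acetyl group.

Both reaction energies are taken between the reactant and the product, each at its lowest located minimum, the reactant side's energy being taken off the product side's; the level is B3LYP-D3(BJ)/def2-SVP in the gas phase, for geometries and harmonic frequencies too; the class is one in which one molecule becomes another; free energies are for ideal gases at 298.15 K, each species at 1 atm; the entropy term of a correction is minus that temperature times the change of entropy, so a loss of entropy gives it a plus sign. This step's reaction energy is -10.7 kcal/mol in electronic energy and -9.5 kcal/mol in free energy: a correction of +1.2 kcal/mol. +0.4 kcal/mol is the entropy term by itself: with the count of molecules unchanged, translation carries over and rotation nearly so; zero-point energy and thermal enthalpy make up the other +0.8 kcal/mol of the correction. Class aside, over 17,607 computed steps in which one molecule becomes another, none larger than 26 non-hydrogen atoms, the corrections centre on a median of +0.1 kcal/mol, with four in five between -1.6 kcal/mol and +3.1 kcal/mol; for any such step of a class not counted here the rule by the count of molecules lets the electronic reaction energy stand as the estimate; margin 3.0 kcal/mol. In this one class 55 steps are counted: median correction +1.3 kcal/mol, four fifths of them between +0.8 kcal/mol and +1.8 kcal/mol; this step lies inside that range. To estimate the reaction energy in free energy of a further step of this class, add 1.3 kcal/mol to its electronic reaction energy and allow a margin of 0.5 kcal/mol, and at least four in five of the counted corrections lie that near the median; what the margin covers is the correction's spread, not the error of a reaction energy. Worked on this step, the rule by the count of molecules keeps -10.7 kcal/mol; the calculation has -9.5 kcal/mol; the two lie 1.2 kcal/mol apart, inside the count's margin of 3.0 kcal/mol. The class's rule, worked likewise: -10.7 kcal/mol plus 1.3 kcal/mol gives -9.4 kcal/mol, and that lies 0.1 kcal/mol from the computed -9.5 kcal/mol, inside the class's margin of 0.5 kcal/mol; the nearer estimate is the class's.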